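Which groups sit on the reacting atoms of `C/[C:4](=[CH:5]/[C:6](c1ccc(Br)cc1)=[O:7])[O:2][CH:8]=O>>C[C:4](/[CH:5]=[C:6](/c1ccc(Br)cc1)[O:7][CH:8]=O)=[O:2]`? On the left side, C4 carries a methyl group, C6 carries a para-bromophenyl ring, and C5, between them, carries one hydrogen. C4 is joined to C5 by a double bond and to O2 by a single bond, while C6 is joined to O7 by a double bond. O2 is also bonded to C8, the carbon of a formyl group, which has its own hydrogen and its own doubly bonded oxygen.

Where does the formyl group end up? On the right side C8 is bonded to O7, and O2 is doubly bonded to C4 as a carbonyl oxygen. The ketone on the left has its carbonyl carbon next to the ring; the ketone on the right has its carbonyl carbon next to the methyl group. The formyl group has passed from one oxygen of the chain to the other, and the two structures are isomers.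

Which bonds are made and broken outright? One bond forms and one breaks: O7-C8 forms and O2-C8 breaks. C8 keeps its hydrogen and its doubly bonded oxygen in both drawings.

What happens along the chain from O2 to O7? Its bonds change order: C4-O2 rises to a double bond, C5-C4 drops to a single bond, C6-C5 rises to a double bond and O7-C6 drops to a single bond. Read along the chain, double and single bonds swap places. The bonds to the methyl group, to the ring and to the hydrogen on C5 are drawn alike on both sides.

How high is the saddle point that separates these two structures?

No structure was relaxed in a solvent: each number there rests on single points at the gas-phase geometries and is set against the gas phase; energies are electronic, at B3LYP-D3(BJ)/def2-SVP, the barrier counted from the minimum at the reactant end of the path; 0.5 kcal/mol or less counts as about the same. The calculation finds a barrier of 10.4 kcal/mol in the gas phase for the passage of C8 from O2 to O7. With the conductor-like model, acetonitrile leaves the barrier unchanged to the tenth of a kcal/mol; toluene leaves it unchanged to the tenth of a kcal/mol: both count as about the same as in the gas phase. With SMD, acetonitrile lowers the barrier by 0.4 kcal/mol; toluene lowers it by 0.4 kcal/mol: both count as about the same as in the gas phase. For each solvent the two continuum models, the conductor-like one and SMD, give barriers within 0.5 kcal/mol of each other.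

By charge is meant the IAO charge. The labelled atoms are O2, C4, C5, C6, O7 and C8 of the chain and the formyl group as drawn: O7-C8 forms, O2-C8 breaks, C4-O2 and C6-C5 each rise to a double bond, and O7-C6 and C5-C4 each drop to a single bond. The labelled atoms bear about as much charge, whatever its sign, at the transition state as at the reactant end of the path. Take 100 steps computed alike whose labelled atoms bear about as much charge, signs aside, at the transition state: acetonitrile in the conductor-like model lowers the barrier in 46 of them, leaves it about the same in 36 and raises it in 18; this step is among the 36 with about the same barrier; in SMD acetonitrile leaves this step's barrier about the same.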